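Let us start with what sits on the reacting atoms in `FC(F)(F)[C:5]#[N+:4][O-:8].C[C@H](Br)[CH:6]=[O:7]>>C[C@H](Br)[C@H:6]1[O:8][N:4]=[C:5](C(F)(F)F)[O:7]1`. C5 carries the trifluoromethyl group and is triply bonded to N4, which carries O8. C6 is the carbonyl carbon, with a hydrogen and a double bond to O7, and its neighbouring carbon carries bromine and a methyl group. Partner A is `[O-:8][N+:4]#[C:5]C(F)(F)F`, which bears N4, C5 and O8, and partner B is `C[C@H](Br)[CH:6]=[O:7]`, which bears C6 and O7. As drawn, from left to right, this step is a 1,3-dipolar cycloaddition of a nitrile oxide to a carbonyl group.

Reading the two sides, we see that C5-O7 and O8-C6 are the new bonds, and a ring of five atoms closes. O7-C6 drops to a single bond, and C5-N4 is drawn triple on the left and double on the right. That leaves us with some open questions. How long are the two new bonds at the saddle point, and how far has each come? Does either partner hand electrons to the other? What does it cost to bend each partner into shape, and how high is the climb?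

We begin with the geometry. The optimised saddle point has 1.91 Å for C5-O7 and 2.23 Å for O8-C6 at the transition state. At the other end of the path we find a C5-O7 distance of 1.35 Å at the product end of the path and an O8-C6 distance of 1.44 Å.

To say how far each bond has come, we need a convention: charges are IAO charges and bond orders are Wiberg bond orders in the IAO basis, at B3LYP-D3(BJ)/def2-SVP. C5-O7 has made 32% of its change in bond order at the transition state, and O8-C6 has made 27% of its change in bond order. At the transition state, C5-O7 and O8-C6 are about equally far along. The two forming bonds have made 29% of their change in bond order on average at the transition state, and the saddle point is early. The path has a single stage.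

Now we look at the bonds already drawn in the partners. The saddle point has a C5-N4 bond order of 2.11 at the transition state, an O7-C6 bond order of 1.57 and an O8-N4 bond order of 1.37.

Do electrons pass between the partners? At the saddle point we find a net charge of 0.01 e on partner A at the transition state and a net charge of -0.01 e on partner B at the transition state.

Next we turn to energies. What follows is free energy (low modes after Grimme, 1 atm) at ωB97M-V/def2-TZVP on geometries from B3LYP-D3(BJ)/def2-SVP in the gas phase wherever nothing else is named, with each barrier counted from the complex of the two partners.

What does the bending cost in electronic energy? The 25.2 kcal/mol of electronic energy to distort partner A, the 4.2 kcal/mol of electronic energy to distort partner B and the electronic interaction energy of -19.0 kcal/mol between them add up to the barrier of 10.4 kcal/mol in electronic energy above the separated molecules at B3LYP-D3(BJ)/def2-SVP in the gas phase.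

How high is the free-energy climb from the complex? The calculation gives a barrier in free energy (low modes after Grimme, 1 atm) above the complex of the two partners at ωB97M-V/def2-TZVP//B3LYP-D3(BJ)/def2-SVP in the gas phase that comes to 19.5 kcal/mol.

Where does the step end? It closes with a -33.2 kcal/mol reaction energy in free energy (low modes after Grimme, 1 atm) between the minima at the two ends of the path at ωB97M-V/def2-TZVP//B3LYP-D3(BJ)/def2-SVP in the gas phase.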